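The forecaster saw the structures, the bonds that change, the level and the medium, and no number of the calculation. The reaction as drawn is `[CH2:3]=[CH:8][CH:4]=[O:2].Clc1ccc([CH:9]=[CH2:1])cc1>>Clc1ccc([C@H:9]2[O:2][CH:4]=[CH:8][CH2:3][CH2:1]2)cc1`. The step drawn here, read from left to right, is a hetero-Diels-Alder reaction of a heterodiene with an alkene. Partner A is `[CH2:3]=[CH:8][CH:4]=[O:2]`, which bears O2, C3, C4 and C8, and partner B is `[CH2:1]=[CH:9]c1ccc(Cl)cc1`, which bears C1 and C9. C3 is the terminal carbon of the carbon-carbon double bond of partner A, and C4 carries the carbonyl oxygen O2. C1 is the methylene end of the vinyl group of partner B, and C9 stands on the aryl ring. Two bonds form, C3-C1 and O2-C9, and a six-membered ring closes that holds O2. C3-C8, C4-O2 and C1-C9 each drop to a single bond, and C8-C4 rises to a double bond.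

The forecaster reasoned that the carbonyl would make partner A the electron-poor side. Electron density should then flow from partner B toward partner A, with the aryl group pushing it into the vinyl group. The forecaster judged C3 to be the most electron-deficient carbon of partner A and C1 to be the more nucleophilic end of the vinyl group. The carbon-carbon bond between them should therefore run ahead. Positive character at C9 should spread into the aryl ring, and the weakly nucleophilic carbonyl oxygen should commit to bonding late. The forecaster inferred an unequal structure, with O2-C9 the longer of the two contacts. The forecaster judged that partner B was no strongly electron-rich alkene, and it guessed a barrier on that ground. One bond partly formed and the other scarcely begun should mean a transition state on the early side of the path.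

How high is the climb? The setting, unless another is named: electronic energy, ωB97M-V/def2-TZVP//B3LYP-D3(BJ)/def2-SVP, the gas phase, with a barrier measured from the separated molecules. The transition state computed for this step is the exo one; the endo one lies lower in energy. A first figure for it is a 13.9 kcal/mol barrier above the separated molecules, in electronic energy at B3LYP-D3(BJ)/def2-SVP in the gas phase. In the decomposition of that figure, the 18.0 kcal/mol of electronic energy to distort partner A, the 9.4 kcal/mol of electronic energy to distort partner B and the electronic interaction energy of -13.5 kcal/mol between them add up to the barrier of 13.9 kcal/mol in electronic energy above the separated molecules at B3LYP-D3(BJ)/def2-SVP in the gas phase. The electronic distortion energy of partner B at B3LYP-D3(BJ)/def2-SVP in the gas phase, 9.4 kcal/mol, is smaller than that of partner A, 18.0 kcal/mol. The climb then comes out as a 22.1 kcal/mol barrier above the separated molecules, in electronic energy at ωB97M-V/def2-TZVP//B3LYP-D3(BJ)/def2-SVP in the gas phase. The blind forecast of 23.5 kcal/mol for the barrier in electronic energy above the separated molecules at ωB97M-V/def2-TZVP//B3LYP-D3(BJ)/def2-SVP in the gas phase turned out 1.4 kcal/mol too high, which counts as a hit. Across the whole step the calculation finds a reaction energy that comes to -30.8 kcal/mol between the separate, relaxed molecules of the two sides, in electronic energy at ωB97M-V/def2-TZVP//B3LYP-D3(BJ)/def2-SVP in the gas phase.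

What does the saddle point look like? The path has a single stage. The optimised structure has a single imaginary frequency of 510i cm-1, and of the stretching of the two forming bonds in the imaginary mode, C3-C1 makes up 91%. The product has C3-C1 at 1.53 Å at the product end of the path, and the saddle point has C3-C1 at 1.95 Å at the transition state. The forecast of 2.05 Å for C3-C1 turned out 0.10 Å too long, which counts as a hit. For the other new bond, the product has O2-C9 at 1.43 Å at the product end of the path, and the saddle point has O2-C9 at 2.38 Å at the transition state. The forecast of 2.50 Å for O2-C9 turned out 0.12 Å too long, which counts as a hit.

The electrons come next. The bond orders are of Wiberg's kind, in the IAO basis and the charges are IAO charges, at B3LYP-D3(BJ)/def2-SVP. Within partner A the computed values are a bond order of 1.32 for C8-C4 at the transition state, a bond order of 1.38 for C3-C8 and a bond order of 1.59 for C4-O2. Partner B has a bond order of 1.41 for C1-C9. Partner A has taken up 0.19 e of charge at the transition state, and partner B has given up 0.19 e of charge at the transition state. On the benzylic carbon the calculation has -0.13 e on C9 at the reactant end of the path and -0.04 e on C9 at the transition state.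

How far have the new bonds come? The saddle point carries a bond order of 0.53 for C3-C1 and a bond order of 0.19 for O2-C9. C3-C1 has made 53% of its change in bond order, and O2-C9 has made 20% of its change in bond order. On average the two forming bonds stand at 36% of their change in bond order. The blind forecast that the transition state would be early holds: this is an early transition state.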